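Bonds to make, reading `CC[N:3]=[N+:4]=[N-:2].COB(OC)[C:7]#[CH:5]>>CC[n:3]1[n:4][n:2][cH:5][c:7]1B(OC)OC`: N3-C7 and N2-C5, with no pair of bonded atoms coming apart. As drawn, from left to right, this step is a 1,3-dipolar cycloaddition of an azide to an alkyne. The azide is ethyl azide, a chain of three nitrogens: N3 carries the ethyl group and is drawn double-bonded to N4, N4 bears the formal plus charge and is drawn double-bonded to N2, and N2 is the terminal atom with the formal minus charge. The alkyne is the dimethyl boronate of acetylene: C7 and C5 share the triple bond, C5 carries a hydrogen, and C7 carries the boron, which holds two methoxy groups. Note the pairing as drawn: the nitrogen with the ethyl group pairs with the carbon with the boron, and the terminal nitrogen pairs with the carbon with the hydrogen. New in the product is a neutral five-membered ring of three nitrogens and two carbons, in which N3 bears the ethyl group next to C7 with its boron, and C5 bears its hydrogen next to N2. Geometries from B3LYP-D3(BJ)/def2-SVP; on them electronic energies in the gas phase, barriers from the complex of the two partners. This step's barrier is 19.1 kcal/mol at B3LYP/def2-SVP and 18.0 kcal/mol at B3LYP-D3(BJ)/def2-SVP: it moves by -1.1 kcal/mol. The class's own record, 34 steps computed alike: a median move of -1.1 kcal/mol, eight of ten from -2.0 kcal/mol to -0.1 kcal/mol: this step lies inside that span. Take the barrier at B3LYP/def2-SVP of a next step computed alike and add the median of its class; the barrier at B3LYP-D3(BJ)/def2-SVP should lie within 1.0 kcal/mol of that: in the class itself that held for eight of ten or more of the steps. On this step itself the barrier at B3LYP/def2-SVP lies 1.1 kcal/mol from the one at B3LYP-D3(BJ)/def2-SVP; the median added brings it to 18.0 kcal/mol, 0.0 kcal/mol away: within the allowance. This step belongs to the 34 steps counted.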